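Look at this reaction with me: `Fc1ccccc1[C:9]#[N+:8][S-:4].CS[CH:7]=[CH2:1]>>CS[C@H:7]1[S:4][N:8]=[C:9](c2ccccc2F)[CH2:1]1`. The forecaster pictured a linear dipole adding across the double bond of a vinyl sulfide. The step drawn here, read from left to right, is a 1,3-dipolar cycloaddition of a nitrile sulfide to an alkene. Partner A is `Fc1ccccc1[C:9]#[N+:8][S-:4]`, which bears S4, N8 and C9, and partner B is `[CH2:1]=[CH:7]SC`, which bears C1 and C7.

Now read the structures. In partner A, the sulfur S4 carries a negative formal charge and sits on the positively charged N8, and N8 is triple-bonded to C9. C9 bears the ortho-fluorophenyl ring. In partner B, the methylthio group stands on C7, and C1 is the methylene end. Two bonds form, C9-C1 and S4-C7. C1-C7 drops to a single bond, N8-C9 drops to a double bond, and the product holds a five-membered ring.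

Which end of the alkene goes where? The forecaster reasoned that the methylthio group would push electron density onto C1. It reasoned that C7 would be the carbon best able to carry partial positive charge. The forecaster expected C1 to reach for an electrophilic C9, and it expected S4 to close onto C7. What does that mean for the lengths? The C9-C1 distance should sit at the usual value for a forming carbon-carbon bond, and the soft S4-C7 bond should stay stretched well beyond that. The forecaster argued that forming two new bonds should release a great deal of energy, so that the transition state should lie early. And the climb? The forecaster judged this dipole to be a high-energy species. It expected the ortho-fluorophenyl group to raise the barrier slightly, and it expected the vinyl sulfide to lower it.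

Now turn to the calculation. The path has a single stage, and the saddle point has a single imaginary frequency of 342i cm-1. Take the new carbon-carbon bond. The optimised structure has C9-C1 at 2.16 Å at the transition state. The forecast of 2.20 Å for C9-C1 came out 0.04 Å too long, which counts as a hit. Now go to the sulfur end, where the same structure has S4-C7 at 2.97 Å. The forecast of 2.60 Å for S4-C7 came out 0.37 Å too short. Follow the path on to the ring and you reach C9-C1 at 1.52 Å at the product end of the path and S4-C7 at 1.86 Å.

Next come the bond orders. Bond orders are Wiberg bond orders in the IAO basis and charges are IAO charges, at B3LYP-D3(BJ)/def2-SVP. How far have the two bonds come? The calculation places a bond order of 0.33 for C9-C1 at the transition state beside a bond order of 0.19 for S4-C7. C9-C1 has covered 33% of the way to its product bond order, and S4-C7 has covered 20% of the way to its product bond order. On average the two forming bonds stand at 27% of their change in bond order. The blind forecast that the transition state would be early holds: the transition state is early.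

What about the flow of charge? Partner B has given up 0.09 e of charge at the transition state, and partner A has taken up 0.09 e of charge at the transition state. Which pair of orbitals lies closest? The gap from the HOMO of partner B to the LUMO of partner A at B3LYP-D3(BJ)/def2-SVP, 3.8 eV, is smaller than the gap from the HOMO of partner A to the LUMO of partner B at B3LYP-D3(BJ)/def2-SVP, 6.1 eV.

That leaves the energies. Unless something else is named, an energy here is an electronic energy with zero-point energy at ωB97M-V/def2-TZVP on geometries from B3LYP-D3(BJ)/def2-SVP in the gas phase, and a barrier is counted from the separated molecules. The step as drawn comes with a reaction energy of -48.7 kcal/mol in electronic energy with zero-point energy between the separate, relaxed molecules of the two sides at ωB97M-V/def2-TZVP//B3LYP-D3(BJ)/def2-SVP in the gas phase. What does it cost to bring the partners into shape at the saddle point? The electronic distortion energy of partner B at B3LYP-D3(BJ)/def2-SVP in the gas phase, 4.3 kcal/mol, is smaller than that of partner A, 16.4 kcal/mol. You can now write the balance: the 16.4 kcal/mol of electronic energy to distort partner A, the 4.3 kcal/mol of electronic energy to distort partner B and the electronic interaction energy of -16.2 kcal/mol between them add up to the barrier of 4.5 kcal/mol in electronic energy above the separated molecules at B3LYP-D3(BJ)/def2-SVP in the gas phase. How high is the barrier across the levels? The barrier in electronic energy with zero-point energy above the separated molecules in the gas phase, always with the saddle point and the minima on both sides as optimised at B3LYP-D3(BJ)/def2-SVP, comes to 5.3 kcal/mol at B3LYP-D3(BJ)/def2-SVP, 13.9 kcal/mol at B3LYP/6-31G(d), 4.8 kcal/mol at B3LYP-D3(BJ)/6-31G(d), 11.1 kcal/mol at M06-2X/6-311+G(d,p) and 11.6 kcal/mol at ωB97M-V/def2-TZVP. The blind forecast of 12.0 kcal/mol for the barrier in electronic energy with zero-point energy above the separated molecules at ωB97M-V/def2-TZVP//B3LYP-D3(BJ)/def2-SVP in the gas phase came out 0.4 kcal/mol too high, which counts as a hit.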